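`[CH:5]#[N+:4][S-:6].C[C:1](C)=[CH:2]c1ccco1>>C[C:1]1(C)[CH:5]=[N:4][S:6][C@H:2]1c1ccco1`

`[CH:5]#[N+:4][S-:6].C[C:1](C)=[CH:2]C=O>>C[C:1]1(C)[CH:5]=[N:4][S:6][C@@H:2]1C=O`

Read from left to right, both reactions drawn here are of one class: each is a 1,3-dipolar cycloaddition of a nitrile sulfide to an alkene.

The two reactions differ at one position, the group on C2: a 2-furyl group in the 2-furyl member, a formyl group in the formyl member. This group stands directly on an atom that receives a new bond. The nitrile sulfide is the same in both members: a hydrogen on C5, a triple bond C5-N4, a formal positive charge on N4 and a formal negative charge on S6. In each alkene, C1 bears two methyl groups and is double-bonded to C2, which carries one hydrogen and the varied group. Two bonds form in both members: C5-C1 joins the carbon of the nitrile sulfide to the carbon with the two methyl groups, and S6-C2 joins sulfur to the carbon with the varied group. No bond breaks as drawn. C1-C2 drops to a single bond, and C5-N4 is drawn as a double bond in the product. Each product holds a new five-membered ring of three carbons, one nitrogen and one sulfur. The ring runs through C1, C5, N4, S6 and C2, and the varied group stands unchanged on C2, a stereocentre as drawn.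

Each structure is the one optimised in the gas phase, and the solvent model is laid on it by a single point; gaps of 1.0 kcal/mol or less are left uncalled; electronic energy and the level B3LYP-D3(BJ)/def2-SVP hold for every barrier here; both members' barriers are counted from the separated molecules.

In the gas phase the calculation gives 5.9 kcal/mol for the 2-furyl member and 4.2 kcal/mol for the formyl member; the formyl member's is the lower by 1.7 kcal/mol.

For the 2-furyl member the barrier in a conductor-like polarizable continuum model of acetonitrile is 7.8 kcal/mol, for the formyl member it is 6.4 kcal/mol: the two lie 1.4 kcal/mol apart, and the formyl member has the lower barrier.

Between the gas phase and the conductor-like model of acetonitrile the two barriers move by +1.9 kcal/mol (the 2-furyl member) and +2.2 kcal/mol (the formyl member); with its sign, as the formyl member's barrier less the 2-furyl member's, the gap reads -1.7 kcal/mol and then -1.4 kcal/mol: a move of 0.3 kcal/mol.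

Among 522 counted pairs that 364 reactions of the class form, barriers move by 2.9 kcal/mol in the median, gaps by 0.6 kcal/mol, each taken without its sign; in eight of ten pairs the gap moves by 1.2 kcal/mol at most; of the 284 pairs whose gap is called in the gas phase, the order is kept in the conductor-like model of acetonitrile by 235, turned round by 1 and too close to call for 48; this pair is among those counted.

Turning to a further pair of the class, the gap in the gas phase stands for the gap in the conductor-like model of acetonitrile, give or take 1.2 kcal/mol in eight cases of ten; a barrier by itself moves by 2.9 kcal/mol in the median, at least twice as far as a gap (0.6 kcal/mol); none of these numbers says how accurate the continuum model is.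

Worked on this pair: a move of 0.3 kcal/mol, within the 1.2 kcal/mol that eight of ten keep; the pair's order holds: the formyl member has the lower barrier in the gas phase and in the conductor-like model of acetonitrile.

How often such an estimate holds was counted on some computed cases of the class; for further cases it may hold less often.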